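A: The step as drawn is `CO[C:8]1=[CH:6][CH:9]=[CH:1][C@@H:5]1[SiH:7](C)C>>CO[C:8]1=[CH:5][C@@H:1]([SiH:7](C)C)[CH:9]=[CH:6]1`. Si7-C1 has to form and Si7-C5 has to break.

B: So one bond forms and one breaks. What does the ring do?

A: The ring has five carbons on both sides. C8 carries the methoxy group on both sides. In the reactant, silicon sits on C5, which is joined to C1 and C8, and the double bonds are C8-C6 and C9-C1. In the product, silicon sits on C1. C5-C8 rises to a double bond, and C9-C6 rises to a double bond. C1-C9 drops to a single bond, and C6-C8 drops to a single bond. The silicon keeps its two methyl groups and its hydrogen throughout.

B: What do we call that?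

A: As drawn, from left to right, this step is a [1,5]-sigmatropic shift of a silyl group around a cyclopentadiene ring.

B: Where do the structures come from?

A: The saddle point and the minima on both sides were optimised at B3LYP-D3(BJ)/def2-SVP in gas phase. Every other level here is a single point on those geometries.

B: Then the questions are plain. How high is the saddle point above the reactant? How far does that number differ from level to level? And what happens to the reaction energy?

A: For the energies, unless something else is named, an energy here is an electronic energy at B3LYP-D3(BJ)/def2-SVP in the gas phase, and a barrier is counted from the reactant at its lowest located minimum. The geometry's own level gives a barrier in electronic energy above the reactant at its lowest located minimum at B3LYP-D3(BJ)/def2-SVP in the gas phase that comes to 18.2 kcal/mol. Beside it stands a reaction energy in electronic energy between the separate, relaxed molecules of the two sides at B3LYP-D3(BJ)/def2-SVP in the gas phase that comes to 1.1 kcal/mol.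

B: And with the dispersion term taken away, on the same basis set?

A: That single point gives a barrier in electronic energy above the reactant at its lowest located minimum at B3LYP/def2-SVP//B3LYP-D3(BJ)/def2-SVP in the gas phase that comes to 18.8 kcal/mol. For the two sides it has a reaction energy in electronic energy between the separate, relaxed molecules of the two sides at B3LYP/def2-SVP//B3LYP-D3(BJ)/def2-SVP in the gas phase that comes to 0.6 kcal/mol. At B3LYP-D3(BJ)/def2-SVP, in electronic energy, the D3(BJ) dispersion term moves the barrier, counted from the reactant at its lowest located minimum, by 0.7 kcal/mol, which counts as about the same.

B: Now keep the dispersion term and change the basis set.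

A: This time the calculation has a barrier in electronic energy above the reactant at its lowest located minimum at B3LYP-D3(BJ)/6-31G(d)//B3LYP-D3(BJ)/def2-SVP in the gas phase that comes to 17.7 kcal/mol. The two sides come out with a reaction energy in electronic energy between the separate, relaxed molecules of the two sides at B3LYP-D3(BJ)/6-31G(d)//B3LYP-D3(BJ)/def2-SVP in the gas phase that comes to 0.6 kcal/mol. Set against B3LYP-D3(BJ)/def2-SVP, B3LYP-D3(BJ)/6-31G(d)//B3LYP-D3(BJ)/def2-SVP moves the barrier, counted from the reactant at its lowest located minimum, by 0.5 kcal/mol, which counts as about the same, both in electronic energy in the gas phase.

B: Next, a different functional on that basis set. What comes out?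

A: Here we find a barrier in electronic energy above the reactant at its lowest located minimum at M06-2X/6-31G(d)//B3LYP-D3(BJ)/def2-SVP in the gas phase that comes to 16.0 kcal/mol. For the two sides there is a reaction energy in electronic energy between the separate, relaxed molecules of the two sides at M06-2X/6-31G(d)//B3LYP-D3(BJ)/def2-SVP in the gas phase that comes to 0.9 kcal/mol. Set against B3LYP-D3(BJ)/def2-SVP, M06-2X/6-31G(d)//B3LYP-D3(BJ)/def2-SVP lowers the barrier, counted from the reactant at its lowest located minimum, by 2.2 kcal/mol, both in electronic energy in the gas phase.

B: And the remaining level, with another functional and another basis set?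

A: It yields a barrier in electronic energy above the reactant at its lowest located minimum at ωB97X-D/6-311+G(d,p)//B3LYP-D3(BJ)/def2-SVP in the gas phase that comes to 18.3 kcal/mol. Its figure for the two sides is a reaction energy in electronic energy between the separate, relaxed molecules of the two sides at ωB97X-D/6-311+G(d,p)//B3LYP-D3(BJ)/def2-SVP in the gas phase that comes to 0.4 kcal/mol. Set against B3LYP-D3(BJ)/def2-SVP, ωB97X-D/6-311+G(d,p)//B3LYP-D3(BJ)/def2-SVP moves the barrier, counted from the reactant at its lowest located minimum, by 0.2 kcal/mol, which counts as about the same, both in electronic energy in the gas phase.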